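`N#Cc1cccc([C:3](=[CH2:2])[N-:6][N+:8]#[C:9]c2ccccc2)c1`

One bond has to be made and none is drawn as breaking: C9-C2 forms in `N#Cc1cccc([C:3](=[CH2:2])[N-:6][N+:8]#[C:9]c2ccccc2)c1>>N#Cc1cccc([C:3]2=[N:6][N:8]=[C:9](c3ccccc3)[CH2:2]2)c1`. The step drawn here, read from left to right, is a 1,5-electrocyclisation of an N-vinyl nitrile imine. Reading the two sides, C3-C2 drops to a single bond and N6-C3 rises to a double bond. C9-N8 is drawn triple on the left and double on the right. The product carries a ring of five atoms. C2 is a methylene end, C9 carries a phenyl group, and C3 carries the benzene ring with the cyano group. N6 is drawn with a negative formal charge and N8 with a positive one.

What has to be known? How far apart are C9 and C2 at the transition state, how far has each bond changed there, and does charge pass between the two ends on the way? The bond orders are of Wiberg's kind, in the IAO basis and the charges are IAO charges, at B3LYP-D3(BJ)/def2-SVP. The optimised saddle point has a C9-C2 distance of 2.41 Å at the transition state, against a C9-C2 distance of 1.51 Å at the product end of the path. The same structure shows a bond order of 0.31 for C9-C2 at the transition state, and C9-C2 has made 26% of its change in bond order. What of the bonds around the new one? Here the structure has a bond order of 1.28 for N6-C3, a bond order of 1.52 for C3-C2 and a bond order of 1.99 for C9-N8.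

Now the charges at the two ends. The calculation finds C9 with a charge of 0.06 e at the reactant end of the path and C9 with a charge of 0.06 e at the transition state. Across from it stand C2 with a charge of -0.37 e at the reactant end of the path and C2 with a charge of -0.38 e at the transition state.

Where does this saddle point lie between reactant and product? This is an early transition state, and along the path the bonds change in one stage.

How high is the climb to reach it? Unless something else is named, an energy here is an electronic energy with zero-point energy at ωB97M-V/def2-TZVP on geometries from B3LYP-D3(BJ)/def2-SVP in the gas phase, and a barrier is counted from the reactant at its lowest located minimum. The computed step has a barrier in electronic energy with zero-point energy above the reactant at its lowest located minimum at ωB97M-V/def2-TZVP//B3LYP-D3(BJ)/def2-SVP in the gas phase that comes to 12.6 kcal/mol. And where does the step end, once the ring is closed? For the two sides the calculation has a reaction energy in electronic energy with zero-point energy between the separate, relaxed molecules of the two sides at ωB97M-V/def2-TZVP//B3LYP-D3(BJ)/def2-SVP in the gas phase that comes to -50.0 kcal/mol.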